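What can be trusted before any energy is brought in? The drawing, so start there: `CC(C)[S:1][O:8][CH2:6][C:4]#[C:3]C>>CC(C)[S@@:1]([C:3](C)=[C:4]=[CH2:6])=[O:8]`. On the left, S1 carries an isopropyl group and is bonded to O8. O8 is bonded to the methylene carbon C6, C6 is joined to C4, and C4 is triple-bonded to C3, which bears a methyl group. On the right, S1 holds the isopropyl group, O8 and C3, and C3 keeps its methyl group at one end of the chain C3, C4, C6, which is drawn with two double bonds.

What must change? C3-S1 forms and C6-O8 breaks. C4-C6 rises to a double bond, and O8-S1 rises to a double bond. C3-C4, triple on the left, is drawn double on the right. As drawn, from left to right, this step is a [2,3]-sigmatropic rearrangement of a propargylic sulfenate to an allenyl sulfoxide.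

Where was the geometry found? The saddle point and the minima on both sides were optimised at B3LYP-D3(BJ)/def2-SVP, and every other level here is a single point on those geometries. At the saddle point the reacting atoms form a ring of five atoms. Three questions are open. What does each other level do to the barrier? How high is the barrier at each level? What sign does the reaction energy take at each level?

The setting, unless another is named: electronic energy, B3LYP-D3(BJ)/def2-SVP, the gas phase, with a barrier measured from the minimum at the reactant end of the path.

Begin with the level that keeps the basis set and changes the functional. With B3LYP-D3(BJ)/def2-SVP as the reference, PBE0-D3(BJ)/def2-SVP//B3LYP-D3(BJ)/def2-SVP gives a barrier, counted from the minimum at the reactant end of the path, that is 1.1 kcal/mol higher, in electronic energy in the gas phase. The next level retains that functional and brings a different basis set. With B3LYP-D3(BJ)/def2-SVP as the reference, PBE0-D3(BJ)/def2-TZVP//B3LYP-D3(BJ)/def2-SVP gives a barrier, counted from the minimum at the reactant end of the path, that is 3.8 kcal/mol lower, in electronic energy in the gas phase. The remaining level returns to the original basis set with a third functional. With B3LYP-D3(BJ)/def2-SVP as the reference, ωB97X-D/def2-SVP//B3LYP-D3(BJ)/def2-SVP gives a barrier, counted from the minimum at the reactant end of the path, that is 6.7 kcal/mol higher, in electronic energy in the gas phase.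

A shift is a difference, and a sceptic also wants the heights themselves, in the same order. The step starts from a 23.0 kcal/mol barrier at B3LYP-D3(BJ)/def2-SVP in the gas phase, in electronic energy, above the minimum at the reactant end of the path. Next comes a 24.1 kcal/mol barrier at PBE0-D3(BJ)/def2-SVP//B3LYP-D3(BJ)/def2-SVP in the gas phase, in electronic energy, above the minimum at the reactant end of the path. The third entry is a 19.2 kcal/mol barrier at PBE0-D3(BJ)/def2-TZVP//B3LYP-D3(BJ)/def2-SVP in the gas phase, in electronic energy, above the minimum at the reactant end of the path. The series closes with a 29.7 kcal/mol barrier at ωB97X-D/def2-SVP//B3LYP-D3(BJ)/def2-SVP in the gas phase, in electronic energy, above the minimum at the reactant end of the path.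

What, then, separates the two ends of the path? The calculation assigns the step a 6.8 kcal/mol reaction energy at B3LYP-D3(BJ)/def2-SVP in the gas phase, in electronic energy, between the minima at the two ends of the path. Next comes a 5.7 kcal/mol reaction energy at PBE0-D3(BJ)/def2-SVP//B3LYP-D3(BJ)/def2-SVP in the gas phase, in electronic energy, between the minima at the two ends of the path. The third entry is a -5.5 kcal/mol reaction energy at PBE0-D3(BJ)/def2-TZVP//B3LYP-D3(BJ)/def2-SVP in the gas phase, in electronic energy, between the minima at the two ends of the path. The series closes with a 9.2 kcal/mol reaction energy at ωB97X-D/def2-SVP//B3LYP-D3(BJ)/def2-SVP in the gas phase, in electronic energy, between the minima at the two ends of the path.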